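I start with what the forecaster could see. It saw the two structures, the bonds that change, the level, the medium and what was asked. It saw no number from the calculation: no energy, no length, no charge. I take the same seat and read the drawing. The step as drawn is `COC(=O)[N:5]=[N+:1]=[N-:2].Brc1ccc([C:6]#[CH:4])cc1>>COC(=O)[n:5]1[n:1][n:2][c:6](-c2ccc(Br)cc2)[cH:4]1`. As drawn, from left to right, this step is a 1,3-dipolar cycloaddition of an azide to an alkyne. Partner A is `COC(=O)[N:5]=[N+:1]=[N-:2]`, which bears N1, N2 and N5, and partner B is `[CH:4]#[C:6]c1ccc(Br)cc1`, which bears C4 and C6.

Now the atoms. N5 carries the ester group. N1 sits between N5 and N2. C4 is the terminal carbon and carries the hydrogen. C6 carries the ring with the bromine. Two bonds form: N5-C4 and N2-C6. The product holds a five-membered ring. That is all I can read off the drawing.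

The forecaster reasoned from the ester group on N5. It reasoned that this group would draw electron density from the azide and lower its empty orbital. The forecaster thought that partner B would be somewhat electron-rich, even with the bromine on its ring. The forecaster judged the two partners to be reasonably well matched. The barrier above their complex should then stay lower than for a plain aryl azide with a plain alkyne.

The forecaster expected N5-C4 to be the more developed of the two forming bonds. It reasoned that the terminal carbon C4 would be open and would carry the larger coefficient of the filled orbital of partner B. The forecaster expected N2-C6 to trail, at the more substituted carbon. Both forming bonds should still be long at the saddle point. The azide should be only partly bent and the alkyne only partly pyramidalised. The forecaster concluded that the transition state would sit midway along the path.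

I turn to the calculation now. The level is ωB97M-V/def2-TZVP//B3LYP-D3(BJ)/def2-SVP in the gas phase, the energies are given in electronic energy and a barrier is counted from the complex of the two partners, unless something else is named. How high is the climb? With the saddle point and the minima on both sides kept as optimised at B3LYP-D3(BJ)/def2-SVP, the barrier in electronic energy above the complex of the two partners in the gas phase comes to 19.1 kcal/mol at B3LYP-D3(BJ)/def2-SVP, 20.5 kcal/mol at B3LYP/6-31G(d), 26.8 kcal/mol at M06-2X/def2-TZVP, 26.0 kcal/mol at ωB97X-D/def2-TZVP and 24.5 kcal/mol at ωB97M-V/def2-TZVP. The blind forecast of 17.5 kcal/mol for the barrier in electronic energy above the complex of the two partners at ωB97M-V/def2-TZVP//B3LYP-D3(BJ)/def2-SVP in the gas phase was 7.0 kcal/mol too low.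

I stay with the energies for a moment. The other end of the path comes with a -63.4 kcal/mol reaction energy in electronic energy between the minima at the two ends of the path at ωB97M-V/def2-TZVP//B3LYP-D3(BJ)/def2-SVP in the gas phase. Next I ask what it costs to reach the saddle point. The price for partner A is 19.4 kcal/mol of electronic energy to distort partner A into its transition-state shape at B3LYP-D3(BJ)/def2-SVP in the gas phase. For partner B the figure is 8.6 kcal/mol of electronic energy to distort partner B into its transition-state shape at B3LYP-D3(BJ)/def2-SVP in the gas phase. The two distorted partners then meet with an electronic interaction energy of -13.1 kcal/mol between the two distorted partners at the transition state at B3LYP-D3(BJ)/def2-SVP in the gas phase. On to the frontier orbitals. The gap from the HOMO of partner A to the LUMO of partner B at B3LYP-D3(BJ)/def2-SVP, 6.7 eV, is larger than the gap from the HOMO of partner B to the LUMO of partner A at B3LYP-D3(BJ)/def2-SVP, 5.1 eV.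

What does the saddle point look like? The optimised structure has N5-C4 at 2.16 Å at the transition state. The forecast of 2.18 Å for N5-C4 was 0.02 Å too long, which counts as a hit. At the carbon with the aryl ring I read N2-C6 at 2.23 Å. The forecast of 2.30 Å for N2-C6 was 0.07 Å too long, which counts as a hit. For scale, the finished ring has N5-C4 at 1.37 Å at the product end of the path and N2-C6 at 1.38 Å.

I still need a measure for the bonds. By bond order is meant the Wiberg bond order in the IAO basis, by charge the IAO charge, at B3LYP-D3(BJ)/def2-SVP. I begin with the charge between the partners. Partner A has taken up 0.04 e of charge at the transition state. Partner B has given up 0.04 e of charge at the transition state. Now the two forming bonds. The saddle point carries N5-C4 with a bond order of 0.27 at the transition state and N2-C6 with a bond order of 0.28. On average the two forming bonds stand at 22% of their change in bond order. The blind forecast that the transition state would be central does not hold: this is an early transition state.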